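The step is drawn as `C1C[N+:5]([O-:9])=[CH:7]C1.C[C:3](C)=[CH:2]CC#N>>C[C:3]1(C)[O:9][N:5]2CCC[C@H:7]2[C@@H:2]1CC#N`. On the left side, N5 carries O9 and is doubly bonded to C7, and N5 and C7 both belong to a five-membered ring; N5 bears a formal positive charge and O9 a formal negative one. In the alkene `C[C:3](C)=[CH:2]CC#N`, C3 carries two methyl groups, while C2 carries one hydrogen and the cyanomethyl group. Two bonds form, C7-C2 and O9-C3. C7-N5 drops to a single bond, and C2-C3 drops to a single bond. The new ring of the product `C[C:3]1(C)[O:9][N:5]2CCC[C@H:7]2[C@@H:2]1CC#N` runs through C3, O9, N5, C7 and C2, with the two methyl groups on C3 beside O9 and the cyanomethyl group on C2 beside C7. As drawn, from left to right, this step is a 1,3-dipolar cycloaddition of a nitrone to an alkene.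

The transition state is exo, and the reacting atoms form a ring of five atoms in it. The saddle point and the minima on both sides were optimised at B3LYP-D3(BJ)/def2-SVP; every other level named below is a single point on those geometries. How far does the barrier of this step differ from level to level? How high does it stand at each level, and what reaction energy goes with it?

For the energies that come next, the level is B3LYP-D3(BJ)/def2-SVP in the gas phase, the energies are given in electronic energy and a barrier is counted from the separated molecules, unless something else is named. The levels are taken one functional after another. Beginning with the same functional in another basis set, from B3LYP-D3(BJ)/def2-SVP to B3LYP-D3(BJ)/6-31G(d)//B3LYP-D3(BJ)/def2-SVP the barrier, counted from the separated molecules, moves by 0.7 kcal/mol: the two values count as about the same; both barriers are in electronic energy in the gas phase. With a different functional in the basis set of the geometry's level, from B3LYP-D3(BJ)/def2-SVP to PBE0-D3(BJ)/def2-SVP//B3LYP-D3(BJ)/def2-SVP the barrier, counted from the separated molecules, moves by 0.8 kcal/mol: the two values count as about the same; both barriers are in electronic energy in the gas phase. Keeping that functional and exchanging the basis set, from B3LYP-D3(BJ)/def2-SVP to PBE0-D3(BJ)/def2-TZVP//B3LYP-D3(BJ)/def2-SVP the barrier, counted from the separated molecules, rises by 4.5 kcal/mol; both barriers are in electronic energy in the gas phase. Two further levels remain, each with a functional of its own. For the first of them, from B3LYP-D3(BJ)/def2-SVP to M06-2X/6-311+G(d,p)//B3LYP-D3(BJ)/def2-SVP the barrier, counted from the separated molecules, rises by 4.1 kcal/mol; both barriers are in electronic energy in the gas phase. For the second, from B3LYP-D3(BJ)/def2-SVP to ωB97M-V/def2-TZVP//B3LYP-D3(BJ)/def2-SVP the barrier, counted from the separated molecules, rises by 5.3 kcal/mol; both barriers are in electronic energy in the gas phase.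

Now the barriers themselves, in the same order of levels, starting from the level of the geometry. The starting value is a barrier of 5.9 kcal/mol in electronic energy above the separated molecules at B3LYP-D3(BJ)/def2-SVP in the gas phase. The calculation gives a barrier of 6.6 kcal/mol in electronic energy above the separated molecules at B3LYP-D3(BJ)/6-31G(d)//B3LYP-D3(BJ)/def2-SVP in the gas phase for the first single point. The second single point carries a barrier of 5.1 kcal/mol in electronic energy above the separated molecules at PBE0-D3(BJ)/def2-SVP//B3LYP-D3(BJ)/def2-SVP in the gas phase. The third has a barrier of 10.4 kcal/mol in electronic energy above the separated molecules at PBE0-D3(BJ)/def2-TZVP//B3LYP-D3(BJ)/def2-SVP in the gas phase. The series goes on with a barrier of 10.0 kcal/mol in electronic energy above the separated molecules at M06-2X/6-311+G(d,p)//B3LYP-D3(BJ)/def2-SVP in the gas phase. It ends with a barrier of 11.2 kcal/mol in electronic energy above the separated molecules at ωB97M-V/def2-TZVP//B3LYP-D3(BJ)/def2-SVP in the gas phase.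

Now the reaction energies, in that order. The step has a -31.5 kcal/mol reaction energy in electronic energy between the separate, relaxed molecules of the two sides at B3LYP-D3(BJ)/def2-SVP in the gas phase and a -32.8 kcal/mol reaction energy in electronic energy between the separate, relaxed molecules of the two sides at B3LYP-D3(BJ)/6-31G(d)//B3LYP-D3(BJ)/def2-SVP in the gas phase. The next two levels assign it a -37.7 kcal/mol reaction energy in electronic energy between the separate, relaxed molecules of the two sides at PBE0-D3(BJ)/def2-SVP//B3LYP-D3(BJ)/def2-SVP in the gas phase and a -32.2 kcal/mol reaction energy in electronic energy between the separate, relaxed molecules of the two sides at PBE0-D3(BJ)/def2-TZVP//B3LYP-D3(BJ)/def2-SVP in the gas phase. The series closes with a -37.6 kcal/mol reaction energy in electronic energy between the separate, relaxed molecules of the two sides at M06-2X/6-311+G(d,p)//B3LYP-D3(BJ)/def2-SVP in the gas phase and a -36.9 kcal/mol reaction energy in electronic energy between the separate, relaxed molecules of the two sides at ωB97M-V/def2-TZVP//B3LYP-D3(BJ)/def2-SVP in the gas phase.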